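`CC(C)(C)[S@:6](=O)[O:7][CH2:2][CH:4]=[CH2:3]>>CC(C)(C)[S@@:6](=O)([CH2:3][CH:4]=[CH2:2])=[O:7]`

`COc1cccc([S@@:6](=O)[O:7][CH2:2][CH:4]=[CH2:3])c1>>COc1cccc([S@:6](=O)([CH2:3][CH:4]=[CH2:2])=[O:7])c1`

Each of the two reactions drawn here, read from left to right, is a [2,3] rearrangement of an allyl sulfinate to an allyl sulfone.

What stays the same in both reactions is the allyl sulfinate core. In each reactant, the sulfur atom S6 carries a terminal oxygen and the bridging oxygen O7. O7 is joined to the methylene carbon C2 of an allyl chain, C2 is bonded to C4, and C4 is double-bonded to the terminal methylene carbon C3. In both reactions, C3-S6 forms and C2-O7 breaks. C3-C4 drops to a single bond, C4-C2 rises to a double bond, and O7-S6 rises to a double bond. At the transition state, the reacting atoms form a ring of five atoms. The one group that is changed stands on S6, an atom that gains a bond. In the tert-butyl member, S6 bears a tert-butyl group through its quaternary carbon. In the 3-methoxyphenyl member, S6 bears a benzene ring through a ring carbon, and a methoxy group stands meta to S6 on that ring. Each product is an allyl sulfone: S6 carries two oxygens, one of them O7, the unchanged group and the allyl chain, now attached through C3, with C2 as the terminal methylene carbon.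

The two barriers have the same kind of zero: the reactant at its lowest located minimum; the barriers are given at B3LYP-D3(BJ)/def2-SVP, in the gas phase, all of them; both kinds of energy are computed on one set of geometries, optimised at B3LYP-D3(BJ)/def2-SVP, with the harmonic frequencies from there; a gap is called only where it is larger than 1.0 kcal/mol; the free energies are for 298.15 K, each molecule taken as an ideal gas at 1 atm. The barriers in electronic energy are 34.7 kcal/mol for the tert-butyl member and 33.6 kcal/mol for the 3-methoxyphenyl member; between the two lies a gap of 1.1 kcal/mol, the 3-methoxyphenyl member being the lower. In free energy the barrier is 35.0 kcal/mol for the tert-butyl member and 34.4 kcal/mol for the 3-methoxyphenyl member: 0.6 kcal/mol apart, and so too close to call. From electronic energy to free energy the tert-butyl member's barrier moves by +0.3 kcal/mol and the 3-methoxyphenyl member's by +0.8 kcal/mol; the gap between the two, counted as the 3-methoxyphenyl member's barrier less the tert-butyl member's, changes from -1.1 kcal/mol to -0.6 kcal/mol, by 0.5 kcal/mol. Among 97 counted pairs that 65 reactions of the class form, a single barrier moves by a median of 0.5 kcal/mol, the gap of a pair by a median of 0.7 kcal/mol, signs left aside; eight of ten gaps stay within 1.4 kcal/mol; the order that is called in electronic energy, in 66 pairs, stands in free energy in 44, is turned round in none and is too close to call in 22; the count takes in this pair too. As for a further pair of this class, carry the gap over from electronic energy to free energy unchanged and allow 1.4 kcal/mol, which covers eight cases of ten; a barrier's own median move, 0.5 kcal/mol, does not exceed a gap's 0.7 kcal/mol; these numbers leave aside how near the harmonic treatment comes to the truth. Here the gap moves by 0.5 kcal/mol, which is within the allowance of 1.4 kcal/mol; and the order that is called in electronic energy cannot be called in free energy.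

How often such an estimate holds was counted on some computed cases of the class; for further cases it may hold less often.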